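What happens to this five-membered ring ketone in the step drawn, and how high is the climb?

Take the drawing as your starting point: `FC(F)[C:8]1=[C:4](Cl)[CH2:2][C:3](=[O:5])[CH2:1]1>>[O+:5]#[C-:3].FC(F)[C:8]([C:4](Cl)=[CH2:2])=[CH2:1]`. The carbonyl carbon C3 carries O5 and stands between two methylene carbons, C1 and C2. Next to C2 sits C4, which bears the chlorine. Next to C1 sits C8, which bears the difluoromethyl group. C4 and C8 share the ring double bond, on the side of the ring across from the carbonyl. To the right of the arrow you find carbon monoxide, made of C3 and O5, and an open chain in which C1 and C2 are methylene ends on C8 and C4.

Now read the changes off the two sides. C2-C3 breaks, and C1-C3 breaks. C2-C4 rises to a double bond, and C8-C1 rises to a double bond. C4-C8 drops to a single bond, and C3-O5 becomes the triple bond of carbon monoxide.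

The step drawn here, read from left to right, is a cheletropic loss of carbon monoxide from a cyclic ketone to a diene.

Before any number, here is how a forecaster reasoned from the structures alone. The forecaster reasoned that the two allylic bonds could break in one concerted motion, and it expected a path in a single stage. The forecaster reasoned that the lost carbon-carbon sigma bonds would have to be paid for before the new conjugation arrives. It guessed a value for the barrier from that price. Both bonds would have to stretch before the diene pays anything back, so the transition state should lie central on the path. The forecaster mistakenly argued that the chlorine on C4 could delocalise developing electron density at C2 through its lone pairs, which are in fact donors and cannot take up that density. On that premise, it reasoned that the difluoromethyl group on C8 would offer less such help to C1. It expected C2-C3 to stretch somewhat ahead of C1-C3.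

Now let us walk along the path from the reactant end, with three things to settle on the way: where the top lies, how high it is, and how the two bonds at C3 share the work. Unless something else is named, an energy here is an electronic energy at B3LYP-D3(BJ)/def2-SVP in the gas phase, and a barrier is counted from the minimum at the reactant end of the path. Bond orders are Wiberg bond orders in the IAO basis and charges are IAO charges.

Keep your eye on C3 and its two ring neighbours, C1 and C2. What do those two bonds look like as the climb nears its top? 49% into the stretch of the path in which the bonds change, the electronic energy at B3LYP-D3(BJ)/def2-SVP in the gas phase stands at 55.3 kcal/mol above the minimum at the reactant end of the path; C2-C3 is 2.15 Å long (bond order 0.42), C1-C3 is 2.04 Å long (0.48).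

And where exactly is the top? The transition state lies at 53% of the stretch of the path in which the bonds change.

That brings us to your question about the height. The calculation gives a barrier of 55.6 kcal/mol in electronic energy above the minimum at the reactant end of the path at B3LYP-D3(BJ)/def2-SVP in the gas phase. Right beside it stands a barrier of 57.4 kcal/mol in electronic energy above the minimum at the reactant end of the path at ωB97M-V/def2-TZVP//B3LYP-D3(BJ)/def2-SVP in the gas phase. The blind forecast of 50.0 kcal/mol for the barrier in electronic energy above the minimum at the reactant end of the path at B3LYP-D3(BJ)/def2-SVP in the gas phase came out 5.6 kcal/mol too low.

Next, the place of the saddle point on the path: the blind forecast that the transition state would be central holds: judged by how far the bond changes have come, the transition state is central. The forecast that the path would run in one stage holds: the path has a single stage.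

What about the two bonds at C3, taken one by one? Follow each of them to the middle of its own change. C2-C3 reaches half of its change at 45% of the stretch of the path in which the bonds change, and C1-C3 reaches half of its change at 49% of that stretch. At the transition state, C2-C3 and C1-C3 are about equally far along. For the sequence of the two breaks, the blind forecast that C2-C3 would change before C1-C3 along the path stays open: the calculation does not settle it.

Now go past the saddle point and look at the same two bonds again, along with the energy that comes with them. What remains of the links between C3 and its old neighbours? 75% into the stretch of the path in which the bonds change, the electronic energy at B3LYP-D3(BJ)/def2-SVP in the gas phase stands at 48.9 kcal/mol above the minimum at the reactant end of the path; C2-C3 is 2.43 Å long (bond order 0.14), C1-C3 is 2.36 Å long (0.16).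

At 75% of that stretch the path is not yet at its end: the energy there lies 18.8 kcal/mol above the minimum at the product end of the path. The step as drawn carries a reaction energy in electronic energy between the minima at the two ends of the path at B3LYP-D3(BJ)/def2-SVP in the gas phase that comes to 30.1 kcal/mol.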